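Start with what you can see in `CCC[C:8](C)([CH3:1])[Se@@:2](C)=[O:9]`. The selenium, Se2, carries a methyl group and a double bond to the oxygen O9, and its third bond goes to C8. What sits on C8? Two methyl groups and a propyl chain, and no hydrogen at all. The two methyl groups are alike as drawn. That leaves you two kinds of hydrogen on the neighbours of C8: a methyl hydrogen and a methylene hydrogen. The methylene carbon opens the propyl chain and carries an ethyl group besides its two hydrogens.

Which ways can the molecule go, then? The methyl hydrogen path is drawn as `CCC[C:8](C)([CH3:1])[Se@@:2](C)=[O:9]>>CCC[C:8](C)=[CH2:1].C[Se:2][OH:9]`. The methyl carbon here is C1 and the hydrogen is H1. H1-O9 forms, H1-C1 breaks and C8-Se2 breaks, and C1-C8 gains double-bond character while Se2-O9 drops to a single bond. You end with `C=C(C)CCC`, whose double bond stands at the end of the chain, and with `C[Se]O`.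

The methylene hydrogen path is drawn as `CC[CH2:4][C:8](C)(C)[Se@:2](C)=[O:9]>>CC[CH:4]=[C:8](C)C.C[Se:2][OH:9]`. The carbon is now C4 and the hydrogen is H4. H4-O9 forms, H4-C4 breaks and C8-Se2 breaks, and C4-C8 gains double-bond character while Se2-O9 drops to a single bond. This gives `CC[CH:4]=[C:8](C)C`, with an ethyl group on C4 and two methyl groups on C8, and the selenium product is `C[Se:2][OH:9]` once again. Both paths break C8-Se2; they differ in the hydrogen that moves to O9. The reactants drawn for the two paths are mirror images, but either enantiomer can take either path.

Which hydrogen would you pick from the drawing alone? Here is what a forecaster expected from these structures. The forecaster pictured a cyclic transfer with the breaking carbon-hydrogen bond and the breaking carbon-selenium bond nearly eclipsed. The forecaster reasoned that this would ask little of a freely rotating methyl group. The forecaster expected that the ethyl group on C4 would have to eclipse a methyl group on C8. The forecaster reasoned that the alkene with the extra alkyl group would bring some electronic stabilisation, but that this would be only partly felt at the transition state. The forecaster judged that the methyl hydrogen path would have the lower barrier.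

Energies are given in electronic energy at ωB97M-V/def2-TZVP//B3LYP-D3(BJ)/def2-SVP in the gas phase and a barrier is counted from the reactant at its lowest located minimum, unless something else is named. For the two barriers, the blind forecast that the methyl hydrogen path would have the lower barrier does not hold: the barrier in electronic energy above the reactant at its lowest located minimum at ωB97M-V/def2-TZVP//B3LYP-D3(BJ)/def2-SVP in the gas phase on the methylene hydrogen path, 25.1 kcal/mol, and that on the methyl hydrogen path, 24.6 kcal/mol, are about the same.

Now to the structures at the top of each path. Charges are IAO charges and bond orders are Wiberg bond orders in the IAO basis, at B3LYP-D3(BJ)/def2-SVP. Take H1 again: the optimised structure has H1-O9 at 1.34 Å and H1-C1 at 1.29 Å and C8-Se2 at 2.58 Å at the transition state of the methyl hydrogen path. How is that hydrogen shared? H1-C1 and H1-O9 are about equally far along at the transition state of the methyl hydrogen path. Now H4: the optimised structure shows H4-O9 at 1.35 Å and H4-C4 at 1.28 Å and C8-Se2 at 2.58 Å at the transition state of the methylene hydrogen path. And its two bonds? At the transition state of the methylene hydrogen path, H4-C4 and H4-O9 are about equally far along. Where along the path do these saddle points stand? The transition state is central in both paths.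

What about the atoms that the paths share? The two paths are about the same in the C8-Se2 distance, the charge on C8, the charge on Se2 and the charge on O9, all at the transition state. Spend your attention on the atoms that differ, the moving hydrogen and the carbon that gives it up. One side shows 0.22 e on H1 at the transition state of the methyl hydrogen path and -0.44 e on C1. The other shows 0.22 e on H4 at the transition state of the methylene hydrogen path and -0.28 e on C4.

How do the two barriers stand side by side? The barrier in electronic energy above the reactant at its lowest located minimum at ωB97M-V/def2-TZVP//B3LYP-D3(BJ)/def2-SVP in the gas phase of the methyl hydrogen path and that of the methylene hydrogen path lie 0.5 kcal/mol apart, which counts as about the same, and the methyl hydrogen path and the methylene hydrogen path lie too close to name a winner. And the two sides of the reaction, once the molecules are apart? The reaction energy in electronic energy between the separate, relaxed molecules of the two sides at ωB97M-V/def2-TZVP//B3LYP-D3(BJ)/def2-SVP in the gas phase on the methylene hydrogen path, 0.8 kcal/mol, and that on the methyl hydrogen path, 1.5 kcal/mol, are about the same. And the barriers at the level of the geometries? The barrier in electronic energy above the reactant at its lowest located minimum at B3LYP-D3(BJ)/def2-SVP in the gas phase on the methylene hydrogen path, 17.0 kcal/mol, and that on the methyl hydrogen path, 16.7 kcal/mol, are about the same.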